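In the reaction `Clc1c(C[C:9]#[CH:1])c(cc(c1)N/C=N/Oc1ccc(C)cc1)Cl.c1cc(F)ccc1C[N:4]=[N+:5]=[N-:7]>>c1(C[n:4]2[n:5][n:7][c:9](Cc3c(cc(N/C=N/Oc4ccc(cc4)C)cc3Cl)Cl)[cH:1]2)ccc(F)cc1`, the alkyne of the substrate has a hydrogen on C1 and a methylene group on C9. That methylene group joins C9 to an aryl ring, and two chlorine atoms flank the ring carbon that bears it. In the fluorobenzyl azide, the fluorobenzyl group sits on N4, N5 is the middle nitrogen, and N7 is the terminal nitrogen with no substituent. In the product, C1-N4 and C9-N7 are new bonds, and the ring holds C1, C9, N7, N5 and N4. Read left to right, the step is a cycloaddition of an azide to a terminal alkyne that gives the 1,4-triazole.

The forecaster had the structures, the bonds that change, the method and the questions, and no number. The forecaster reasoned that neither partner was strongly activated. It judged that the dichloroaryl ring would act weakly through the methylene spacer. It assumed that the fluorobenzyl group would behave as an alkyl substituent. The barrier should therefore resemble that of a simple alkyl azide with a simple alkyl alkyne. The forecaster thought that the cost of bending both partners would be the main source of that barrier. It reasoned that dispersion contact between the aryl-bearing fragments would lower the barrier. The forecaster mistakenly reasoned that N7 would have the greater electron density in the azide's highest occupied orbital, which is in fact larger on the substituted nitrogen, N4. It argued that the benzyl group on N4 would hold that nitrogen further from C1. C9-N7 should therefore be the shorter forming bond at the saddle point, and C1-N4 should be the longer one. The neural network potential OrbMol v2 produced energies and structures. The potential was fitted to ωB97M-V/def2-TZVPD. A small network trained on related steps at the potential's target DFT level corrected geometries and energies alike.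

How long are these contacts at the transition state? C9-N7 in the transition structure, 2.19 Å, is longer than C1-N4, 2.12 Å. The blind forecast of 2.28 Å for C1-N4 at the transition state ended up 0.16 Å too long. The forecast of 2.12 Å for C9-N7 lay 0.07 Å too short. Wiberg bond orders and charges were taken from GFN2-xTB. The two new contacts appear as C1-N4 with a bond order of 0.26 in the transition structure and C9-N7 with a bond order of 0.25. Within the alkyne and azide units stand C1-C9 with a bond order of 2.59, N4-N5 with a bond order of 1.45 and N5-N7 with a bond order of 2.12.

How high is the climb? Counting starts at the separated molecules, with gas-phase electronic energy. The two reactants face a 14.6 kcal/mol barrier. The blind guess of 19.0 kcal/mol for the barrier ended up 4.4 kcal/mol too high. The triazole product comes with an energy change of -78.3 kcal/mol between the isolated, relaxed molecules of the two sides. One initial conformer stands behind the barrier.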